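A: Start with the drawing: `C[C:9](=[S:1])[O:2][c:4]1cccc(F)c1>>C[C:9]([S:1][c:4]1cccc(F)c1)=[O:2]`. C9 carries a methyl group, is double-bonded to S1 and single-bonded to O2. O2 in turn sits on C4, a carbon of a benzene ring, and that ring has a fluorine meta to C4.

B: So on the left, sulfur has C9 as its one neighbour, and the ring hangs on oxygen. What has to change to reach the right-hand side?

A: On the right, the ring stands on S1. C4-S1 forms and C4-O2 breaks. O2-C9 rises to a double bond and C9-S1 drops to a single bond.

A: As drawn, from left to right, this step is a 1,3 shift of an aryl group from oxygen to sulfur in O-aryl thiono compounds.

B: How high is the saddle point between the two ends? And when somebody quotes the barrier, what exactly is being quoted, and counted from where?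

A: We need to fix the terms before any energy. The setting, unless another is named: electronic energy, ωB97M-V/def2-TZVP//B3LYP-D3(BJ)/def2-SVP, the gas phase, with a barrier measured from the reactant at its lowest located minimum. Counted that way, the step has a barrier that comes to 43.3 kcal/mol in electronic energy above the reactant at its lowest located minimum at ωB97M-V/def2-TZVP//B3LYP-D3(BJ)/def2-SVP in the gas phase.

B: The reactant here is one molecule. What about the minimum at the reactant end of the path, as a starting point of its own?

A: From that minimum, the step has a barrier that comes to 43.3 kcal/mol in electronic energy above the minimum at the reactant end of the path at ωB97M-V/def2-TZVP//B3LYP-D3(BJ)/def2-SVP in the gas phase.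

B: That leaves the level of theory. What do other levels make of the same structures?

A: Level after level on the same structures (the saddle point and the minima on both sides, from B3LYP-D3(BJ)/def2-SVP), the barrier in electronic energy above the reactant at its lowest located minimum in the gas phase reads 41.4 kcal/mol at B3LYP-D3(BJ)/def2-SVP, 39.4 kcal/mol at B3LYP-D3(BJ)/def2-TZVP, 43.3 kcal/mol at ωB97X-D/6-311+G(d,p), 43.7 kcal/mol at ωB97X-D/def2-TZVP and 43.3 kcal/mol at ωB97M-V/def2-TZVP.

B: Take the level of the geometries as the reference and go through the shifts one at a time.

A: Here is the first comparison: in electronic energy in the gas phase, the change from B3LYP-D3(BJ)/def2-SVP to B3LYP-D3(BJ)/def2-TZVP//B3LYP-D3(BJ)/def2-SVP lowers the barrier, counted from the reactant at its lowest located minimum, by 2.0 kcal/mol.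

B: The next one?

A: Now the second comparison: in electronic energy in the gas phase, the change from B3LYP-D3(BJ)/def2-SVP to ωB97X-D/6-311+G(d,p)//B3LYP-D3(BJ)/def2-SVP raises the barrier, counted from the reactant at its lowest located minimum, by 1.9 kcal/mol.

B: And the third?

A: The third comparison completes the set: in electronic energy in the gas phase, the change from B3LYP-D3(BJ)/def2-SVP to ωB97X-D/def2-TZVP//B3LYP-D3(BJ)/def2-SVP raises the barrier, counted from the reactant at its lowest located minimum, by 2.3 kcal/mol.

B: Where does the step lead, once the aryl group is on S1?

A: The geometry's own level gives a -11.0 kcal/mol reaction energy in electronic energy between the minima at the two ends of the path at B3LYP-D3(BJ)/def2-SVP in the gas phase. The path closes with a -11.9 kcal/mol reaction energy in electronic energy between the minima at the two ends of the path at ωB97M-V/def2-TZVP//B3LYP-D3(BJ)/def2-SVP in the gas phase.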